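`CCC[C:4]1=[CH:5][CH2:3][CH2:9]1>>CCC[C:4]([CH:5]=[CH2:3])=[CH2:9]`

`N#Cc1cccc([C:4]2=[CH:5][CH2:3][CH2:9]2)c1>>N#Cc1cccc([C:4]([CH:5]=[CH2:3])=[CH2:9])c1`

The pair shown is made of two reactions of a single class: from left to right as drawn, an electrocyclic ring opening of a cyclobutene each time.

One group separates these two reactions: the propyl member has a propyl group where the 3-cyanophenyl member has a 3-cyanophenyl group. On the left-hand side of each stands a four-membered carbon ring of C4, C5, C3 and C9, with its double bond between C4 and C5, and with C3 and C9 as methylene carbons. On the right-hand side stands an open-chain diene, and the four-membered ring is gone. The C3-C9 bond breaks. C4-C5 drops to a single bond. C3-C5 rises to a double bond. C4-C9 rises to a double bond. The four former ring atoms now form a chain in the order C3, C5, C4, C9, with methylene ends at C3 and C9. The changed group sits directly on C4, an atom whose bonds change, on both sides of each reaction. In the propyl member a methylene carbon of the chain is the atom bonded to C4. In the 3-cyanophenyl member a carbon of the benzene ring is the atom bonded to C4, and the cyano group sits meta to that carbon on the ring, away from the atoms whose bonds change.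

The level B3LYP-D3(BJ)/def2-SVP and the gas phase are common to the four reaction energies; reaction energies are ranked with their signs, the more negative being the lower, and not ranked at 1.0 kcal/mol or less apart; neither kind of energy has structures of its own: structures and harmonic frequencies are those of B3LYP-D3(BJ)/def2-SVP; either member's reaction energy is a difference between the reactant and the product, each at its lowest located minimum: right-hand side less left-hand side; in the free energies the temperature is 298.15 K and each molecule is an ideal gas at 1 atm.

In electronic energy the reaction energy of the propyl member is -9.0 kcal/mol and that of the 3-cyanophenyl member -5.9 kcal/mol: a difference of 3.1 kcal/mol, and the propyl member lies lower.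

In free energy, -9.8 kcal/mol is computed as the reaction energy of the propyl member, -6.9 kcal/mol as that of the 3-cyanophenyl member; the two differ by 2.9 kcal/mol, with the propyl member the lower.

The difference, the 3-cyanophenyl member's reaction energy less the propyl member's, is what a formal exchange would cost or give: the 3-cyanophenyl member's reaction forwards together with the propyl member's backwards.

From electronic energy to free energy, -0.8 kcal/mol is the shift of the propyl member's reaction energy and -1.0 kcal/mol that of the 3-cyanophenyl member's: the difference goes from +3.1 kcal/mol to +2.9 kcal/mol, a change of 0.2 kcal/mol.

For this class the count runs over 177 pairs, which draw on 120 reactions: signs aside, the median is 1.2 kcal/mol for a reaction energy's shift and 0.4 kcal/mol for a difference's change, and 0.7 kcal/mol bounds the change in eight pairs out of ten; 114 pairs can be ranked in electronic energy, and in free energy the ranking is unchanged in 108, reversed in none and lost, as too close, in 6; this pair is part of that count.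

For one more pair from the class, the difference in electronic energy serves as the estimate in free energy, to within 0.7 kcal/mol eight times out of ten; in 108 of the 114 ranked pairs the lower member stays the same; single reaction energies are shifted at least twice as much, 1.2 kcal/mol against 0.4 kcal/mol in the median; what is measured is the change of the kind of energy, not the error of the harmonic treatment.

The rule, applied to this pair, misses by 0.2 kcal/mol, within the 0.7 kcal/mol allowed; in electronic energy as in free energy, the lower reaction energy belongs to the propyl member.

How often such an estimate holds was counted on some computed cases of the class; for further cases it may hold less often.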